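`FC(F)[C:2](C(F)F)=[O+:4][O-:1].Fc1cccc(C[OH:8])c1`

What happens, bond by bond, in the reaction of this alcohol with this carbonyl oxide?

The bonds to be made are C2-O8 and O1-H8, the bond to be broken is O8-H8, and you can read them off the reaction as drawn: `FC(F)[C:2](C(F)F)=[O+:4][O-:1].Fc1cccc(C[OH:8])c1>>Fc1cccc(C[O:8][C:2](C(F)F)(C(F)F)[O:4][OH:1])c1`.

Start on the left of the arrow. C2 carries two difluoromethyl groups and a double bond to O4. O4 carries the formal positive charge and is joined to O1, which carries the formal negative charge. In the alcohol, O8 bears H8 and stands on a methylene group, and that group is attached to a benzene ring with a fluorine in the meta position.

Now the right of the arrow. C2 has kept both difluoromethyl groups and binds O8 and O4 by single bonds. The chain runs from C2 through O4 to O1, and O1 ends in H8. No formal charge remains. So H8 has to pass from O8 to O1, O8 has to bind C2, and C2-O4 drops to a single bond.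

As drawn, from left to right, this step is an addition of the O-H bond of a single water or alcohol molecule across a carbonyl oxide, computed in the gas phase.

The drawing leaves open where the transition state lies and how the bonds keep time with one another, and we will take each matter as we walk the path from the reactant end.

What follows is electronic energy at B3LYP-D3(BJ)/def2-SVP in the gas phase, with each barrier counted from the complex of the two partners, wherever nothing else is named. The bond orders are of Wiberg's kind, in the IAO basis.

Keep your eye on C2, O8, O1 and H8. At 1% of the stretch of the path in which the bonds change, the electronic energy at B3LYP-D3(BJ)/def2-SVP in the gas phase is 4.3 kcal/mol above the complex of the two partners, with C2-O8 at 2.36 Å (bond order 0.12), O1-H8 at 1.81 Å (0.10), O8-H8 at 0.99 Å (0.76).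

Where does the transition state lie? The transition state is reached at 28% of the stretch of the path in which the bonds change. The climb to it comes out as a barrier of 5.0 kcal/mol at B3LYP-D3(BJ)/def2-SVP in the gas phase, in electronic energy, above the complex of the two partners. Beside it stands a barrier of 4.2 kcal/mol at ωB97M-V/def2-TZVP//B3LYP-D3(BJ)/def2-SVP in the gas phase, in electronic energy, above the complex of the two partners.

How far have the forming and breaking bonds come there? The three forming and breaking bonds have made 18% of their change in bond order at the transition state, on average: by that measure (under 40% early, over 60% late) it is early; where it lies on the way, in per cent of the stretch, is another measure.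

And how do O1-H8 and O8-H8 compare at that point? O1-H8 and O8-H8 are about equally far along at the transition state.

Do O1-H8 and O8-H8 change together or one after the other? Along the path O1-H8 and O8-H8 change together. Along the path the bonds change in one stage.

Where along the stretch does each of the three bonds reach its midpoint? C2-O8 is half changed at 46% of the stretch of the path in which the bonds change, O1-H8 is half changed at 47% of that stretch, and O8-H8 is half changed at 48% of that stretch.

Now come back to C2, O8, O1 and H8. At 95% of the stretch of the path in which the bonds change, the electronic energy at B3LYP-D3(BJ)/def2-SVP in the gas phase is 34.7 kcal/mol below the complex of the two partners, with C2-O8 at 1.42 Å (bond order 0.96), O1-H8 at 0.98 Å (0.80), O8-H8 at 1.82 Å (0.07).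

From the point at 95% of that stretch the energy has 4.5 kcal/mol yet to fall to the minimum at the product end of the path. The calculation gives a -39.2 kcal/mol reaction energy at B3LYP-D3(BJ)/def2-SVP in the gas phase, in electronic energy, between the minima at the two ends of the path.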